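The forecaster thought of a ring closure on seeing the two molecules. I follow that thread before I look at anything else.

I set the names down. In what comes next, partner A is `[CH2-:3]/[N+:7](C)=[CH:1]/C#N`, which bears C1, C3 and N7, and partner B is `[CH2:8]=[CH:9]OC(C)=O`, which bears C8 and C9. The product is `CC(=O)O[C@H:9]1[CH2:8][CH2:3][N:7](C)[C@@H:1]1C#N`, a five-membered ring with one nitrogen in it. C1 carries the cyano group. C3 is a bare methylene end. C9 carries the ester oxygen. C8 is the terminal carbon of the alkene. The new bonds are C1-C9 and C3-C8.

Now the forecaster's reasoning. The forecaster reasoned that the cyano group would pull electron density away from C1. It thought C3 would concentrate the highest occupied orbital. The forecaster judged that C8 would carry the largest frontier coefficient of the alkene. The contact between C3 and C8 was expected to be the dominant one, and the forecaster expected that distance to be the shorter of the two at the saddle point. The link between C1 and C9 was expected to stay long.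

On the energy, the forecaster argued that the alkene would lack a conjugating acceptor. It reasoned that the cyano group would stabilise the ylide. The forecaster assumed an entropy cost for bringing two molecules together, and it expected that cost to add to the free-energy barrier. The forecaster thought that ring formation would be strongly exergonic, so the saddle point should come early on the way.

That is the forecast. I go on to the optimised structure.

I start with geometry. I ask how far apart C1 and C9 stand. The saddle point has a C1-C9 distance of 2.50 Å at the transition state. On this length, the forecast of 2.45 Å for C1-C9 is 0.05 Å shorter than the calculated value and counts as a hit.

I take the other contact next. The same structure has a C3-C8 distance of 2.30 Å. The forecast of 2.15 Å for C3-C8 is 0.15 Å shorter than the calculated value and counts as a hit.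

I want the end of the path for scale. There the ring shows a C1-C9 distance of 1.57 Å at the product end of the path and a C3-C8 distance of 1.55 Å.

Lengths are done. I turn to the electrons. A word on definitions: the charges are IAO charges and the bond orders are of Wiberg's kind, in the IAO basis, at B3LYP-D3(BJ)/def2-SVP. I check each new bond in turn. In bond-order terms, C1-C9 has covered 22% of the way to its product bond order at the transition state. Likewise, C3-C8 has covered 29% of the way to its product bond order. As a mean, the two forming bonds have made 25% of their change in bond order on average. Where does that place the saddle point along the way? The blind forecast that the transition state would be early holds: the transition state is early.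

The energy remains. I fix the convention: unless something else is named, an energy here is a free energy (low modes after Grimme, 1 M) at ωB97M-V/def2-TZVP on geometries from B3LYP-D3(BJ)/def2-SVP in the gas phase, and a barrier is counted from the separated molecules. The transition state computed for this step is the exo one. What does ring closure release? The calculation finds a reaction energy in free energy (low modes after Grimme, 1 M) between the separate, relaxed molecules of the two sides at ωB97M-V/def2-TZVP//B3LYP-D3(BJ)/def2-SVP in the gas phase that comes to -48.3 kcal/mol. How high is the climb? It comes out as a 16.2 kcal/mol barrier in free energy (low modes after Grimme, 1 M) above the separated molecules at ωB97M-V/def2-TZVP//B3LYP-D3(BJ)/def2-SVP in the gas phase. Against that number, the blind forecast of 22.0 kcal/mol for the barrier in free energy (low modes after Grimme, 1 M) above the separated molecules at ωB97M-V/def2-TZVP//B3LYP-D3(BJ)/def2-SVP in the gas phase lies 5.8 kcal/mol over the calculated value.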